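The bonds to be made and broken are read off the drawn reaction, `CC(C)/[CH:8]=[S+:2]/[O-:7].C[C:3](C1CC1)=[CH2:5]>>CC(C)[C@H:8]1[S:2][O:7][CH2:5][C@@:3]1(C)C1CC1`. Two new bonds form: C8-C3 forms between the carbon attached to sulfur and the alkene carbon that carries the methyl and cyclopropyl groups, and O7-C5 forms between the oxygen and the methylene end of the alkene. No bond breaks outright. Instead, C8-S2 drops to a single bond, and C3-C5 drops to a single bond. The three-atom unit C8, S2, O7 of `CC(C)/[CH:8]=[S+:2]/[O-:7]` carries a positive formal charge on S2 and a negative one on O7, and both formal charges are gone in `CC(C)[C@H:8]1[S:2][O:7][CH2:5][C@@:3]1(C)C1CC1`. C8 bears a hydrogen and the isopropyl group, and it keeps both throughout. In `[CH2:5]=[C:3](C)C1CC1`, C3 carries a methyl group and a cyclopropyl group, C5 is the methylene end, and the three-membered cyclopropyl ring stays untouched in the product as drawn. Reading round the ring of `CC(C)[C@H:8]1[S:2][O:7][CH2:5][C@@:3]1(C)C1CC1` gives C8, S2, O7, C5 and C3, a five-membered ring closed by the two new bonds. C3 is now a quaternary carbon, and C8 and C3 are both stereocentres in the product as drawn. At the saddle point, the reacting atoms C8, S2, O7, C5 and C3 form a ring of five atoms, and the shape is exo. How high is the barrier to this saddle point?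

No structure was relaxed in a solvent: each number there rests on single points at the gas-phase geometries and is set against the gas phase; energies are electronic, at B3LYP-D3(BJ)/def2-SVP, the barrier counted from the complex of the two partners; 0.5 kcal/mol or less counts as about the same. The calculation finds a barrier of 18.9 kcal/mol in the gas phase for this exo saddle point. S2 stands between C8 and O7 in `CC(C)/[CH:8]=[S+:2]/[O-:7]` and in `CC(C)[C@H:8]1[S:2][O:7][CH2:5][C@@:3]1(C)C1CC1`. For acetonitrile, the conductor-like model raises the barrier by 1.3 kcal/mol; SMD raises it by 0.9 kcal/mol. C5 bears two hydrogens on both sides of the arrow. For toluene, the conductor-like model raises the barrier by 0.7 kcal/mol; SMD raises it by 0.6 kcal/mol. The methyl group on C3 and the isopropyl group on C8 stand on neighbouring ring atoms in `CC(C)[C@H:8]1[S:2][O:7][CH2:5][C@@:3]1(C)C1CC1`. Acetonitrile leaves the barrier 0.6 kcal/mol above where toluene leaves it, both in the conductor-like model. O7 is bonded to S2 on both sides of the arrow, and in the product it also holds C5. By charge is meant the IAO charge. The labelled atoms are C8, S2 and O7 of `CC(C)/[CH:8]=[S+:2]/[O-:7]` and C3 and C5 of `[CH2:5]=[C:3](C)C1CC1`: C8-C3 and O7-C5 form there, and C8-S2 and C3-C5 each drops to a single bond. At the transition state the labelled atoms bear 0.60 e less charge, signs aside, than at the reactant end of the path. Take 100 steps computed alike whose labelled atoms bear over 0.10 e less charge, signs aside, at the transition state: acetonitrile in the conductor-like model lowers the barrier in 31 of them, leaves it about the same in 36 and raises it in 33; this step is among the 33 with the higher barrier; in SMD acetonitrile raises this step's barrier. The def2-SVP basis is too small for the bonds of oxidised sulfur. On the same geometries the more reliable ωB97M-V/def2-TZVP gives this step a gas-phase barrier of 27.6 kcal/mol.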